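`CCC(=O)[C:3](/[CH:10]=[CH:7]\[CH:8]=[CH2:6])=[C:4]=[O:5]`

A propanoyl group sits on C3, and C3 also carries the ketene unit, with its double bond running to C4 and C4 double-bonded to O5: `CCC(=O)[C:3](/[CH:10]=[CH:7]\[CH:8]=[CH2:6])=[C:4]=[O:5]>>CCC(=O)[C:3]1=[CH:10][CH:7]=[CH:8][CH2:6][C:4]1=[O:5]`. The step drawn here, read from left to right, is a six-electron ring closure of a dienylketene to a cyclohexa-2,4-dienone.

Take the reactant `[CH2:6]=[CH:8]/[CH:7]=[CH:10]\[C:3](=[C:4]=[O:5])C(=O)CC` group by group. C3 has no hydrogen: it bears the propanoyl group, the chain carbon C10 and the ketene carbon C4. The ketone carbon of the propanoyl group is attached directly to C3, and its ethyl end lies outside the bonds that change. C4 bears only C3 and O5. The chain runs C10, C7, C8, C6, with one hydrogen each on C10, C7 and C8 and two on the methylene end, C6. It holds two double bonds, C10-C7 and C8-C6, joined through the single bond C7-C8. The double bond C10-C7 is drawn cis, with C3 and C8 on the same side of it.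

One bond forms, C4-C6, between the ketene carbon and the methylene end. No atom leaves and no hydrogen moves. The other drawn changes are a redistribution of double bonds. C3-C10 rises to a double bond, and C7-C8 rises to a double bond. C4-C3 drops to a single bond, and so do C10-C7 and C8-C6.

In the product `CCC(=O)[C:3]1=[CH:10][CH:7]=[CH:8][CH2:6][C:4]1=[O:5]`, the new bond closes a six-membered ring. C4 is now a ring ketone carbon, C6 is a ring methylene, and C3 is a ring alkene carbon bearing the propanoyl group.

Counted from the reactant at its lowest located minimum: electronic energies, gas phase, geometries from B3LYP-D3(BJ)/def2-SVP throughout. From B3LYP/def2-SVP to B3LYP-D3(BJ)/def2-SVP this step's barrier goes from 13.3 kcal/mol to 10.8 kcal/mol: by -2.5 kcal/mol. The class's own record, 66 steps computed alike: a median move of -1.8 kcal/mol, eight of ten from -3.5 kcal/mol to -1.3 kcal/mol: this step lies inside that span. Add the class's median to a barrier at B3LYP/def2-SVP: in eight of ten or more of these steps the sum lay within 1.7 kcal/mol of the barrier at B3LYP-D3(BJ)/def2-SVP; on a next step of the class allow for as much. For this step the sum is 11.5 kcal/mol and the barrier at B3LYP-D3(BJ)/def2-SVP 10.8 kcal/mol: 0.7 kcal/mol apart, within the allowance; without the median added the miss is 2.5 kcal/mol; this step is one of the 66 steps counted.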